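What can be read off the drawing alone? The reactant `CO[CH2:8][C:9]#[N:2]` carries a methylene carbon, C8, bonded on one side to a methoxy oxygen and on the other to C9 of a cyano group, whose far end is N2. In the product `CO[CH2:8][N+:2]#[C-:9]` the same methylene carbon is bonded to N2, which now bears a formal positive charge, and C9 is terminal with a formal negative charge. Two bonds must change: C8-C9 breaks and C8-N2 forms. The triple bond is drawn triple on both sides. The three reacting atoms make a ring of three atoms at the transition state.

What would one expect without any number? The forecaster pictured C8 bridging both ends of the cyano group in a triangular arrangement. The forecaster reasoned that in such a bridge the two bonds would change together. It reasoned that the product should pull the transition state somewhat toward its own side, yet the bridged geometry was still expected to be central. The forecaster thought that the migrating carbon would take on positive character and that the lone pair of the neighbouring oxygen should ease the migration. The forecaster held that the cleavage of the bond to the cyano carbon would nevertheless be costly. One continuous motion of C8 across the cyano group was expected, so the path should run in one stage.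

A sceptic wants conventions fixed ahead of any number. For the energies, the level is B3LYP-D3(BJ)/def2-SVP in the gas phase and the energies are given in electronic energy, unless something else is named; a barrier is counted from the minimum at the reactant end of the path. For the bonding measures, the charges are IAO charges and the bond orders are of Wiberg's kind, in the IAO basis.

Where do the three atoms stand at the reactant end of the stretch? The thing to look at is how C8 sits relative to N2 and to C9, and what has been paid by then: 1% into the stretch of the path in which the bonds change, the electronic energy at B3LYP-D3(BJ)/def2-SVP in the gas phase stands at 27.9 kcal/mol above the minimum at the reactant end of the path; C8-N2 is 2.35 Å long (bond order 0.04), C8-C9 is 1.58 Å long (0.92).

How high is the top? The calculation gives a barrier of 54.6 kcal/mol in electronic energy above the minimum at the reactant end of the path at B3LYP-D3(BJ)/def2-SVP in the gas phase. With the second functional on the same geometries it gives a barrier of 50.8 kcal/mol in electronic energy above the minimum at the reactant end of the path at ωB97M-V/def2-TZVP//B3LYP-D3(BJ)/def2-SVP in the gas phase. On the height, the blind forecast of 58.0 kcal/mol for the barrier in electronic energy above the minimum at the reactant end of the path at B3LYP-D3(BJ)/def2-SVP in the gas phase came out 3.4 kcal/mol too high.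

Where on the stretch does that top lie? According to the calculation, the transition state lies at 42% of the stretch of the path in which the bonds change. On the position, the blind forecast that the transition state would be central holds: judged by how far the bond changes have come, the transition state is central.

How does each bond pace itself? For the bond to carbon, C8-C9 reaches half of its change at 36% of the stretch of the path in which the bonds change. For the bond to nitrogen, C8-N2 reaches half of its change at 57% of that stretch. On the sequence, the blind forecast that the two bonds would change together along the path has the numbers leaning against it: they put the breaking of C8-C9 ahead of the forming of C8-N2, though not by enough on every measure for a firm call.

Is there any pause along the way? On the shape of the path, the forecast that the path would run in one stage holds: along the path the bonds change in one stage.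

What remains is the product end, where the question is again how C8 stands to its two partners and what energy is left: 97% into the stretch of the path in which the bonds change, the electronic energy at B3LYP-D3(BJ)/def2-SVP in the gas phase stands at 32.0 kcal/mol above the minimum at the reactant end of the path; C8-N2 is 1.50 Å long (bond order 0.88), C8-C9 is 2.32 Å long (0.06).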